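Student: What happens along the path when the ring of `C=C(C)[c:9]1[n:8][c:7](C)[n:5]o1` closes across itself to give `C=C(C)C12N=C(C)N1O2`, and how high is the climb?

Tutor: Start with what the drawing shows. The reactant is a five-membered ring made of an oxygen atom, N5, C7, N8 and C9. C9 carries an isopropenyl group and sits between the ring oxygen and N8. C7 carries a methyl group and sits between N5 and N8. N5 is bonded to the oxygen and to C7, and in the reactant it has no bond to C9. With labels the step is written `C=C(C)[c:9]1o[n:5][c:7](C)[n:8]1>>C=C(C)[C:9]12O[N:5]1[C:7](C)=[N:8]2`. The single bond that is made is C9-N5, which forms across the ring. In the product C9 has four single bonds: to the isopropenyl group, to the oxygen, to N8 and to N5. The new bond closes a ring of three atoms, namely C9, the oxygen and N5. The same bond is shared with a ring of four atoms, namely C9, N5, C7 and N8. No bond is broken in the drawing.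

What would one say from the structures alone? A forecaster reasoned that the flat heterocycle would give up its special stabilisation on the way to a very unfavourable bicycle. It reasoned that the isopropenyl group should be cut off from conjugation with the ring once C9 becomes tetrahedral, and that the methyl group would only look on. From this the forecaster expected a very high barrier. The forecaster argued that a product lying so high should be closely mirrored by the transition state, so it expected a late one. The forecaster thought that one new bond with no second event should mean a path in one stage.

Now walk the path. Two conventions come along: unless something else is named, an energy here is an electronic energy at B3LYP-D3(BJ)/def2-SVP in the gas phase, and a barrier is counted from the minimum at the reactant end of the path, and bond orders are Wiberg bond orders in the IAO basis and charges are IAO charges. The thing to watch is the distance between C9 and N5 across the ring. In the calculation, 24% into the stretch of the path in which the bonds change, the electronic energy at B3LYP-D3(BJ)/def2-SVP in the gas phase stands at 89.0 kcal/mol above the minimum at the reactant end of the path; C9-N5 is 1.84 Å long (bond order 0.35). Where is the top? The calculation says that the transition state lies at 33% of the stretch of the path in which the bonds change. The summit itself gives a barrier of 89.4 kcal/mol in electronic energy above the minimum at the reactant end of the path at B3LYP-D3(BJ)/def2-SVP in the gas phase. Beside it, on the same geometries, stands a barrier of 85.0 kcal/mol in electronic energy above the minimum at the reactant end of the path at ωB97M-V/def2-TZVP//B3LYP-D3(BJ)/def2-SVP in the gas phase. On the height: the blind forecast of 62.0 kcal/mol for the barrier in electronic energy above the minimum at the reactant end of the path at B3LYP-D3(BJ)/def2-SVP in the gas phase came out 27.4 kcal/mol too low. Keep looking at the same pair of atoms beyond the summit, toward the product end. There the calculation finds that 74% into the stretch of the path in which the bonds change, the electronic energy at B3LYP-D3(BJ)/def2-SVP in the gas phase stands at 84.7 kcal/mol above the minimum at the reactant end of the path; C9-N5 is 1.60 Å long (bond order 0.75). On the place of the summit: the blind forecast that the transition state would be late does not hold: judged by how far the bond changes have come, the transition state is central. On the course of the path: the forecast that the path would run in one stage holds: the path has a single stage.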